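`COc1ccc(/[C:7](=[CH:1]/[CH:9]=[N:5]/C)[CH3:3])cc1`

Bonds to make and break: H3-N5 forms and H3-C3 breaks, in `COc1ccc(/[C:7](=[CH:1]/[CH:9]=[N:5]/C)[CH3:3])cc1>>COc1ccc([C:7](/[CH:1]=[CH:9]\[NH:5]C)=[CH2:3])cc1`. As drawn, from left to right, this step is a [1,5] sigmatropic shift of hydrogen from a methyl group, cis to the imine carbon and facing the lone pair of nitrogen, to the nitrogen of a 1-azadiene, giving a dienamine. Reading the drawing atom by atom: H3 starts on the methyl carbon C3, which hangs on C7, and C7 also carries the methoxyphenyl ring. From C7 the chain runs through C1 and C9 to N5, and N5 bears a methyl group. On the right-hand side, C3-C7 rises to a double bond, C7-C1 drops to a single bond, C1-C9 rises to a double bond, and C9-N5 drops to a single bond. In the product, N5 has the former H3, a methyl group and C9 as its three neighbours.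

Note to self: one saddle point connects these two ends, and it can be quoted as several barriers. How high is it in bare electronic energy? What happens to that number at each move from electronic energy towards free energy? Does the treatment of low modes or the standard state move it? And how do the two ends of the path compare?

Unless the sentence names something else, read every energy as electronic energy at ωB97M-V/def2-TZVP on geometries from B3LYP-D3(BJ)/def2-SVP in the gas phase and every barrier as measured from the reactant at its lowest located minimum. Start with the bare number: the calculation arrives at a barrier that comes to 29.7 kcal/mol above the reactant at its lowest located minimum, in electronic energy at ωB97M-V/def2-TZVP//B3LYP-D3(BJ)/def2-SVP in the gas phase. The next kind of energy brings a barrier that comes to 26.8 kcal/mol above the reactant at its lowest located minimum, in electronic energy with zero-point energy at ωB97M-V/def2-TZVP//B3LYP-D3(BJ)/def2-SVP in the gas phase. Seen as a shift, going from electronic energy to electronic energy with zero-point energy at B3LYP-D3(BJ)/def2-SVP in the gas phase lowers the barrier, counted from the reactant at its lowest located minimum, by 2.9 kcal/mol.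

The enthalpy of activation is the enthalpy of the transition state minus that of the reactant, which puts thermal energy and the pressure-volume term on top of the zero-point energy. Enthalpy then stands as a barrier that comes to 26.2 kcal/mol above the reactant at its lowest located minimum, in enthalpy at ωB97M-V/def2-TZVP//B3LYP-D3(BJ)/def2-SVP in the gas phase. Seen as a shift, going from electronic energy to enthalpy at B3LYP-D3(BJ)/def2-SVP in the gas phase lowers the barrier, counted from the reactant at its lowest located minimum, by 3.5 kcal/mol.

Free energy comes next, and the harmonic treatment gives a barrier that comes to 27.5 kcal/mol above the reactant at its lowest located minimum, in free energy (harmonic, 1 atm) at ωB97M-V/def2-TZVP//B3LYP-D3(BJ)/def2-SVP in the gas phase. Seen as a shift, going from electronic energy to free energy (harmonic, 1 atm) at B3LYP-D3(BJ)/def2-SVP in the gas phase lowers the barrier, counted from the reactant at its lowest located minimum, by 2.2 kcal/mol. Switching the low modes to Grimme's treatment brings a barrier that comes to 27.5 kcal/mol above the reactant at its lowest located minimum, in free energy (low modes after Grimme, 1 atm) at ωB97M-V/def2-TZVP//B3LYP-D3(BJ)/def2-SVP in the gas phase. Changing the standard state in the harmonic treatment brings a barrier that comes to 27.5 kcal/mol above the reactant at its lowest located minimum, in free energy (harmonic, 1 M) at ωB97M-V/def2-TZVP//B3LYP-D3(BJ)/def2-SVP in the gas phase. With both changes in place, the saddle point stands at a barrier that comes to 27.5 kcal/mol above the reactant at its lowest located minimum, in free energy (low modes after Grimme, 1 M) at ωB97M-V/def2-TZVP//B3LYP-D3(BJ)/def2-SVP in the gas phase.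

Where does the step lead? The step shows a reaction energy that comes to 4.9 kcal/mol between the minima at the two ends of the path, in electronic energy at B3LYP-D3(BJ)/def2-SVP in the gas phase. The path ends with a reaction energy that comes to 4.0 kcal/mol between the minima at the two ends of the path, in electronic energy at ωB97M-V/def2-TZVP//B3LYP-D3(BJ)/def2-SVP in the gas phase.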